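Look at what sits on the reacting atoms in `Br[c:1]1[cH:9][cH:6]o[cH:3]1.c1coc([CH:7]=[O:5])n1>>Br[C:1]1=[CH:9][C@H:6]2O[C@@H:3]1[O:5][C@H:7]2c1ncco1`. Bromine stands on C1 of the furan `Br[c:1]1[cH:9][cH:6]o[cH:3]1`, next to the reacting carbon C3, and C6 carries a hydrogen. The aldehyde carbon C7 holds the group that changes: oxazol-2-yl in `[O:5]=[CH:7]c1ncco1`, difluoromethyl in `[O:5]=[CH:7]C(F)F`. That group stands directly on an atom that gains a bond. Two bonds form, C6-C7 and C3-O5, and O5 is the carbonyl oxygen on C7. In the product C7-O5 drops to a single bond, as do C6-C9 and C1-C3, while C9-C1 rises to a double bond.

The forecaster reasoned that the barrier would depend mainly on how strongly the group on C7 would pull electrons from the carbonyl. It expected the two fluorines of the difluoromethyl group to make C7 very electrophilic by induction alone. The forecaster thought the pull of the oxazol-2-yl group through conjugation would be weaker. It also reasoned that this conjugation would steady the free aldehyde and would be partly lost as C7 turned tetrahedral. The forecaster concluded that the difluoromethyl member should have the lower barrier, and it guessed a size for the gap.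

The setting, unless another is named: electronic energy, ωB97M-V/def2-TZVP//B3LYP-D3(BJ)/def2-SVP, the gas phase, with a barrier measured from the separated molecules. The blind forecast that the difluoromethyl member would have the lower barrier holds: the barrier in electronic energy above the separated molecules at ωB97M-V/def2-TZVP//B3LYP-D3(BJ)/def2-SVP in the gas phase for the oxazol-2-yl member, 21.7 kcal/mol, is higher than that for the difluoromethyl member, 17.9 kcal/mol. From one member to the other, the barrier in electronic energy above the separated molecules at ωB97M-V/def2-TZVP//B3LYP-D3(BJ)/def2-SVP in the gas phase of the oxazol-2-yl member lies 3.8 kcal/mol above that of the difluoromethyl member. On the size of that gap, the blind forecast of 3.0 kcal/mol for the gap by which the difluoromethyl member would lie below the other, both barriers taken in electronic energy above the separated molecules at ωB97M-V/def2-TZVP//B3LYP-D3(BJ)/def2-SVP in the gas phase, came out 0.8 kcal/mol too small, which counts as a hit.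

Now the transition states themselves. The group stands on C7. The next bond to ask about is C6-C7. C6-C7 at the transition state of the oxazol-2-yl member, 1.94 Å, is longer than that bond at the transition state of the difluoromethyl member, 1.87 Å. The other new bond, C3-O5, ends on the oxygen of the same carbonyl. C3-O5 at the transition state of the oxazol-2-yl member, 1.90 Å, is shorter than that bond at the transition state of the difluoromethyl member, 2.03 Å.

To see how far each bond has come, by bond order is meant the Wiberg bond order in the IAO basis, at B3LYP-D3(BJ)/def2-SVP. The mean share of their change in bond order that the two forming bonds have made at the transition state of the difluoromethyl member, 50%, and that at the transition state of the oxazol-2-yl member, 53%, are about the same. Each member also has its own balance between C6-C7 and C3-O5. At the transition state of the difluoromethyl member, C6-C7 is further along than C3-O5. How evenly the two bonds move is the next thing to read: the synchronicity at the transition state of the difluoromethyl member, 0.78, is smaller than that at the transition state of the oxazol-2-yl member, 0.89. On where the saddle point sits along the path, the transition state is central in both members.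

Where the step ends comes next. The products are `BrC1=C[C@H]2O[C@@H]1O[C@H]2c1ncco1` and `FC(F)[C@H]1O[C@@H]2O[C@H]1C=C2Br`. The reaction energy in electronic energy between the separate, relaxed molecules of the two sides at ωB97M-V/def2-TZVP//B3LYP-D3(BJ)/def2-SVP in the gas phase for the difluoromethyl member, -6.0 kcal/mol, is lower than that for the oxazol-2-yl member, -0.6 kcal/mol.

Which distance at the transition state goes along with the barrier in this pair?

In this pair the lower barrier in electronic energy above the separated molecules at ωB97M-V/def2-TZVP//B3LYP-D3(BJ)/def2-SVP in the gas phase goes with the shorter C6-C7 distance at the transition state.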